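`CO[C:9]1=[C:4](C)[N:1](C)[C:2](=[O:3])[C:6]1=[O:10]`

Start with the ring and with what hangs on it. You have a five-membered ring of one nitrogen and four carbons: N1 carries a methyl group, C4 next to it carries a second methyl group, C9 carries a methoxy group, and C2 and C6 are carbonyl carbons, with O3 on C2 and O10 on C6. Here is the reaction as drawn: `CO[C:9]1=[C:4](C)[N:1](C)[C:2](=[O:3])[C:6]1=[O:10]>>CO[C:9](/[C:4](C)=[N:1]/C)=[C:6]=[O:10].[C-:2]#[O+:3]`.

What do you notice about C2? It sits between N1 and C6, so it has the ring nitrogen, the neighbouring carbonyl carbon and its own oxygen as partners. The two carbonyl groups stand side by side in the ring, and C9-C4 is the ring's one carbon-carbon double bond.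

Now read the two sides of the arrow. What has left the ring? C2 and O3 stand on the right as a free molecule of carbon monoxide, and the other product is an open chain. So N1-C2 breaks and C2-C6 breaks: two bonds are lost in this step, and no bond forms between atoms that were unconnected. What becomes of the remaining atoms? N1 keeps its methyl group, and N1-C4 rises to a double bond, which gives an imine. C9-C4 drops to a single bond. C6-C9 rises to a double bond, so C9, C6 and O10 make up a ketene unit, with the methoxy group still on C9. C2-O3, a double bond in the ring, is a triple bond in the departing molecule.

How high is the barrier to this ring opening?

Energies are electronic, at B3LYP-D3(BJ)/def2-SVP; the barrier is counted from the minimum at the reactant end of the path; each number in a solvent rests on single points at the gas-phase geometries and is set against the gas phase; 0.5 kcal/mol or less counts as about the same.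

The calculation gives the ring opening a barrier of 52.7 kcal/mol in the gas phase.

C2 is the atom that leaves the ring with both of its ring bonds broken.

In the conductor-like model acetonitrile raises the barrier by 4.6 kcal/mol and toluene raises it by 2.5 kcal/mol.

In SMD acetonitrile raises the barrier by 6.1 kcal/mol and toluene raises it by 4.1 kcal/mol.

Between the conductor-like model and SMD the barrier differs most for toluene: by 1.6 kcal/mol, SMD's being the higher.

By charge is meant the IAO charge.

The labelled atoms are the ring atoms N1, C2, C4, C6 and C9 and the carbonyl oxygens O3 and O10, and the bonds that change at them are N1-C2, C2-C6, N1-C4, C2-O3, C6-C9, C9-C4 and C6-O10.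

Signs aside, the labelled atoms bear 0.24 e less charge at the transition state than at the reactant end of the path.

Of every 100 steps computed alike whose labelled atoms bear over 0.10 e less charge, signs aside, at the transition state, acetonitrile in the conductor-like model lowers the barrier in 31, leaves it about the same in 36 and raises it in 33: this step is one of the 33 with the higher barrier; in SMD acetonitrile raises this step's barrier.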